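What does this ring lose when it opens, and how high is the barrier for that step?

Let us read the groups off the drawing: in `COC(=O)[C:4]1=[C:6](CC#N)[CH2:3][O:1][C:2](=O)[CH2:9]1>>COC(=O)[C:4]([C:6](CC#N)=[CH2:3])=[CH2:9].O=[C:2]=[O:1]` the methyl ester group sits on C4 and the cyanomethyl group sits on C6, and these two carbons are joined by the ring double bond. The step drawn here, read from left to right, is a retro-hetero-Diels-Alder loss of carbon dioxide from a 3,6-dihydro-2-pyranone to a diene.

Now take the reactant slowly. Its ring has six atoms, and going around it you meet C2, O1, C3, C6, C4 and C9. C2 is the ring carbonyl carbon: it carries a doubly bonded oxygen outside the ring, and it is joined to O1 and to C9. O1 is the ring oxygen, held by single bonds to C2 and to C3. C3 and C9 are both methylene carbons, each bearing two hydrogens. C3 links O1 to C6, and C9 links C2 to C4.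

Two bonds break, C9-C2 and C3-O1, and these are the two ring bonds that tie C2 and its two oxygens to the carbon framework. C9-C4 rises to a double bond, and C6-C3 rises to a double bond. C4-C6 drops to a single bond. O1-C2 rises to a double bond.

The carbon framework leaves as the diene `[CH2:3]=[C:6](CC#N)[C:4](=[CH2:9])C(=O)OC`, an open chain in which C9 and C3 are methylene ends, with C4 still bearing the methyl ester group and C6 the cyanomethyl group. The other product, `O=C=O`, is carbon dioxide.

Gas phase, electronic energies, barriers from the reactant at its lowest located minimum; the geometries come from B3LYP-D3(BJ)/def2-SVP. -3.3 kcal/mol: by so much this step's barrier moves from B3LYP-D3(BJ)/def2-SVP, 44.7 kcal/mol, to B3LYP-D3(BJ)/def2-TZVP, 41.4 kcal/mol. Of its class 476 steps are computed alike: for them that move has a median of -2.9 kcal/mol, and eight of ten lie between -3.5 kcal/mol and -2.3 kcal/mol: this step lies inside that span. What to allow for on a next step of this class computed alike: 0.6 kcal/mol around the barrier at B3LYP-D3(BJ)/def2-SVP with the class's median added, as in eight of ten or more of these steps. Held against this step: the sum, 41.8 kcal/mol, lies 0.4 kcal/mol from the barrier at B3LYP-D3(BJ)/def2-TZVP, 41.4 kcal/mol: inside the allowance.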